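Let us start with what stands on the board. One member is drawn as `Fc1ccc([NH2+:3][BH3-:8])cc1.C1CC1[CH:4]=[O:6]>>Fc1ccc([NH:3][BH2:8])cc1.C1CC1[CH2:4][OH:6]`, the other as `C1CC([NH2+:3][BH3-:8])C1.C1CC1[CH:4]=[O:6]>>C1CC([NH:3][BH2:8])C1.C1CC1[CH2:4][OH:6]`. Boron B8 carries the hydrogen H8, and its neighbour N3 carries the hydrogen H3. The aldehyde is the same in both: C4 bears a three-membered carbon ring and is doubly bonded to O6. The group that differs sits on N3 itself, a 4-fluorophenyl group in one member and a cyclobutyl group in the other. N3 gives up H3, so the change stands directly on a reacting atom, and B8 is the next atom along. As drawn, H3-O6 forms and H8-C4 forms, while H3-N3 breaks and B8-H8 breaks. C4-O6 drops to a single bond.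

Before any number, let us hear how a forecaster reasoned from these structures alone. The forecaster reasoned that the hydridic character of H8 would decide the matter. An alkyl group on N3 should keep the nitrogen lone pair available to boron and should leave B8-H8 strongly hydridic. A 4-fluorophenyl group should draw density from nitrogen into the ring and should leave boron less rich in electrons. The forecaster argued that a more acidic proton on N3 would help the aryl member only in part. The forecaster concluded that the cyclobutyl member would have the lower barrier. It guessed a size for the gap as well.

Here the level is ωB97M-V/def2-TZVP//B3LYP-D3(BJ)/def2-SVP in the gas phase, energies are told in electronic energy and a barrier is measured from the separated molecules, save where something else is named. The blind forecast that the cyclobutyl member would have the lower barrier does not hold: the barrier in electronic energy above the separated molecules at ωB97M-V/def2-TZVP//B3LYP-D3(BJ)/def2-SVP in the gas phase for the 4-fluorophenyl member, 6.7 kcal/mol, is lower than that for the cyclobutyl member, 7.9 kcal/mol. As for the size of the separation, the blind forecast of 2.5 kcal/mol for the gap by which the cyclobutyl member would lie below the other, both barriers taken in electronic energy above the separated molecules at ωB97M-V/def2-TZVP//B3LYP-D3(BJ)/def2-SVP in the gas phase, came out 3.7 kcal/mol too large. Set side by side in the calculation, the barrier in electronic energy above the separated molecules at ωB97M-V/def2-TZVP//B3LYP-D3(BJ)/def2-SVP in the gas phase of the cyclobutyl member lies 1.2 kcal/mol above that of the 4-fluorophenyl member.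

Now each transition state, bond by bond. Bond orders are Wiberg bond orders in the IAO basis and charges are IAO charges, at B3LYP-D3(BJ)/def2-SVP. We begin with H3-N3, the bond on the atom that carries the group, and with H3-O6, the bond that H3 goes to. H3-O6 and H3-N3 are about equally far along at the transition state of the 4-fluorophenyl member, and H3-O6 and H3-N3 are about equally far along at the transition state of the cyclobutyl member.

Now we bring in B8-H8, on the neighbour of N3. At the transition state of the 4-fluorophenyl member, H3-N3 is less advanced than B8-H8, and B8-H8 is further along than H3-N3 at the transition state of the cyclobutyl member. We turn to H3-O6 again: B8-H8 is further along than H3-O6 at the transition state of the 4-fluorophenyl member, and at the transition state of the cyclobutyl member, H3-O6 is less advanced than B8-H8. What of the hydrogen H8 itself, between B8 and C4? At the transition state of the 4-fluorophenyl member, B8-H8 and H8-C4 are about equally far along, and at the transition state of the cyclobutyl member, B8-H8 and H8-C4 are about equally far along.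

Next we compare member with member. The two members are about the same in the share of its change in bond order that H3-O6 has made, the share of its change in bond order that H8-C4 has made, the share of its change in bond order that H3-N3 has made, the share of its change in bond order that B8-H8 has made, the charge on H3, the charge on N3, the charge on B8, the charge on H8, the charge on C4 and the charge on O6, all at the transition state.

Where does the step end? The reaction energy in electronic energy between the separate, relaxed molecules of the two sides at ωB97M-V/def2-TZVP//B3LYP-D3(BJ)/def2-SVP in the gas phase for the cyclobutyl member, -19.2 kcal/mol, is higher than that for the 4-fluorophenyl member, -23.3 kcal/mol.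

We close with the barriers once more, for all of us to set beside the earlier pair. The barrier in electronic energy above the separated molecules at B3LYP-D3(BJ)/def2-SVP in the gas phase for the 4-fluorophenyl member, 0.1 kcal/mol, is lower than that for the cyclobutyl member, 1.7 kcal/mol.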